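Student: Given `C[C:5](C)=[O+:4][O-:7].Fc1cccc(CC[SH:6])c1>>C[C:5](C)([O:4][OH:7])[S:6]CCc1cccc(F)c1`, which bonds change, and how high is the barrier?

Tutor: Let us begin with the frontier orbitals, and with names for the two molecules: partner A is `C[C:5](C)=[O+:4][O-:7]`, which bears O4, C5 and O7, and partner B is `Fc1cccc(CC[SH:6])c1`, which bears H6 and S6. Partner A has the HOMO of partner A at -6.0 eV at B3LYP-D3(BJ)/def2-SVP and the LUMO of partner A at -1.6 eV at B3LYP-D3(BJ)/def2-SVP. Partner B has the HOMO of partner B at -6.4 eV at B3LYP-D3(BJ)/def2-SVP and the LUMO of partner B at -0.6 eV at B3LYP-D3(BJ)/def2-SVP. Which partner's filled orbital faces the other's empty one across the narrower gap? The gap from the HOMO of partner A to the LUMO of partner B at B3LYP-D3(BJ)/def2-SVP, 5.4 eV, is larger than the gap from the HOMO of partner B to the LUMO of partner A at B3LYP-D3(BJ)/def2-SVP, 4.8 eV.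

The step drawn here, read from left to right, is an addition of the S-H bond of a single thiol molecule across a carbonyl oxide, computed in the gas phase.

Now read the drawing. In partner A, C5 carries two methyl groups and a double bond to O4, which bears the positive charge and is joined to O7, which bears the negative one. In partner B, S6 carries H6 and a two-carbon chain ending in a fluorinated benzene ring. In the product, C5 is bonded to S6 and O4, and the former H6 is bonded to O7. So C5-S6 and O7-H6 form, S6-H6 breaks, and C5-O4 drops to a single bond. How far has each bond come at the transition state? How do the two bonds to H6 change along the path?

By bond order is meant the Wiberg bond order in the IAO basis, by charge the IAO charge, at B3LYP-D3(BJ)/def2-SVP. The saddle point shows C5-S6 at 2.79 Å and O7-H6 at 1.41 Å and S6-H6 at 1.52 Å at the transition state. As for the progress of each bond, C5-S6 has covered 21% of the way to its product bond order, O7-H6 has covered 29% of the way to its product bond order and S6-H6 has covered 27% of the way to its product bond order. The three forming and breaking bonds have made 26% of their change in bond order on average, and this is an early transition state. Along the path O7-H6 and S6-H6 change together, and O7-H6 and S6-H6 are about equally far along at the transition state. The saddle point has a single imaginary frequency of 588i cm-1, and of the stretching of the three forming and breaking bonds in the imaginary mode, O7-H6 makes up 64%. The path has a single stage.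

Now for the energies: unless something else is named, an energy here is an electronic energy at ωB97M-V/def2-TZVP on geometries from B3LYP-D3(BJ)/def2-SVP in the gas phase and a barrier is counted from the complex of the two partners. What does it cost to bend each partner into shape? The electronic distortion energy of partner A at B3LYP-D3(BJ)/def2-SVP in the gas phase, 8.7 kcal/mol, and that of partner B, 9.3 kcal/mol, are about the same. Set against that stands an electronic interaction energy of -27.9 kcal/mol between the two distorted partners at the transition state at B3LYP-D3(BJ)/def2-SVP in the gas phase. How high is the climb? The calculation gives a barrier of 5.6 kcal/mol in electronic energy above the complex of the two partners at ωB97M-V/def2-TZVP//B3LYP-D3(BJ)/def2-SVP in the gas phase. And where does the step end? The step closes with a reaction energy of -31.4 kcal/mol in electronic energy between the minima at the two ends of the path at ωB97M-V/def2-TZVP//B3LYP-D3(BJ)/def2-SVP in the gas phase.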